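Which bonds have to be made, and which others are touched? The labels in `c1ccc([C:3]#[N+:2][S-:8])cc1.c1ccc([C:9]#[CH:6])nc1>>c1ccc(-[c:3]2[n:2][s:8][c:9](-c3ccccn3)[cH:6]2)cc1` tell it: C3-C6 forms and S8-C9 forms, and nothing is drawn as breaking. On the left, C3-N2 is drawn as a triple bond, with a formal plus charge on N2 and a formal minus charge on S8. C6-C9 is drawn as a triple bond as well, with a pyridine ring on C9 and a hydrogen on C6. On the right, both of these atom pairs stand in the new ring. The product holds a five-membered ring that carries a phenyl group and a pyridyl group.

The step drawn here, read from left to right, is a 1,3-dipolar cycloaddition of a nitrile sulfide to an alkyne.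

The drawing gives atoms and bonds; a height has to come from the calculation. A sceptic wants three answers. How high is the saddle point? From which starting point is that height counted? What becomes of it when the same structures are taken to another level?

To fix the terms before any figure appears: here the level is ωB97M-V/def2-TZVP//B3LYP-D3(BJ)/def2-SVP in the gas phase, energies are told in electronic energy and a barrier is measured from the separated molecules, save where something else is named. The saddle point of this step carries a barrier that comes to 9.9 kcal/mol in electronic energy above the separated molecules at ωB97M-V/def2-TZVP//B3LYP-D3(BJ)/def2-SVP in the gas phase.

Is there a second place to start from? The two partners also form a complex, and that minimum stands at the reactant end of the path. The same saddle point also has a barrier that comes to 18.2 kcal/mol in electronic energy above the complex of the two partners at ωB97M-V/def2-TZVP//B3LYP-D3(BJ)/def2-SVP in the gas phase.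

How far apart do the two zeros lie? Counted from the complex of the two partners the barrier in electronic energy at B3LYP-D3(BJ)/def2-SVP in the gas phase is 10.9 kcal/mol higher than counted from the separated molecules. One caution: in a basis of this size each partner borrows the other's basis functions once the two are close, which lowers the complex and the transition state by a few kcal/mol against the separated molecules (basis-set superposition).

That closes the matter of the zero; the matter of the level is still open. What does a change of level do to the height? Level after level on the same structures (the saddle point and the minima on both sides, from B3LYP-D3(BJ)/def2-SVP), the barrier in electronic energy above the separated molecules in the gas phase reads 5.3 kcal/mol at B3LYP-D3(BJ)/def2-SVP, 6.0 kcal/mol at B3LYP-D3(BJ)/6-31G(d), 8.2 kcal/mol at B3LYP-D3(BJ)/def2-TZVP, 12.5 kcal/mol at ωB97X-D/def2-TZVP and 9.9 kcal/mol at ωB97M-V/def2-TZVP.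

A further question remains: how does each value stand against the level on which the structures were optimised? Set against B3LYP-D3(BJ)/def2-SVP, B3LYP-D3(BJ)/6-31G(d)//B3LYP-D3(BJ)/def2-SVP moves the barrier, counted from the separated molecules, by 0.7 kcal/mol: the two values count as about the same; both barriers are in electronic energy in the gas phase. Next, set against B3LYP-D3(BJ)/def2-SVP, B3LYP-D3(BJ)/def2-TZVP//B3LYP-D3(BJ)/def2-SVP raises the barrier, counted from the separated molecules, by 2.9 kcal/mol; both barriers are in electronic energy in the gas phase. Then, set against B3LYP-D3(BJ)/def2-SVP, ωB97X-D/def2-TZVP//B3LYP-D3(BJ)/def2-SVP raises the barrier, counted from the separated molecules, by 7.2 kcal/mol; both barriers are in electronic energy in the gas phase.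

Where does the step lead? A barrier leaves that open, and the product end of the path needs a number of its own.

The step shows a reaction energy that comes to -81.2 kcal/mol in electronic energy between the minima at the two ends of the path at ωB97M-V/def2-TZVP//B3LYP-D3(BJ)/def2-SVP in the gas phase. The same path shows a reaction energy that comes to -73.5 kcal/mol in electronic energy between the minima at the two ends of the path at B3LYP-D3(BJ)/def2-SVP in the gas phase.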